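Question: follow the reaction `CC(C)[C:5]#[N+:4][O-:2].CN(C)[C:7]#[N:1]>>CC(C)[c:5]1[n:4][o:2][c:7](N(C)C)[n:1]1` along its path, and state where the transition state lies and how the two new bonds share the change.

Answer: the ring of atoms in which the bonds change holds five atoms, namely C5, N4 and O2 of `CC(C)[C:5]#[N+:4][O-:2]` and C7 and N1 of `CN(C)[C:7]#[N:1]`. As drawn, from left to right, this step is a 1,3-dipolar cycloaddition of a nitrile oxide to a cyano group.

On one side, C5 carries the isopropyl group and is triply bonded to N4, which bears a formal positive charge, and N4 is joined to O2, which bears a formal negative charge. On the other side, C7 carries the dimethylamino group and is triply bonded to N1. C5 and O2 are the ends of the three-atom unit, and C7 and N1 are the ends of the two-atom unit. Two bonds form, C5-N1 and O2-C7, and they close the ring. The bonds C5-N4, N4-O2 and N1-C7 remain as links of that ring. In the drawn product, the ring runs from C5 through N4, O2, C7 and N1 and back to C5, with the isopropyl group still on C5 and the dimethylamino group still on C7.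

The drawing leaves three things open: the place of the transition state, its height and the order of the two new bonds. For these the calculation is needed. The level is B3LYP-D3(BJ)/def2-SVP in the gas phase, the energies are given in electronic energy and a barrier is counted from the complex of the two partners, unless something else is named. By bond order is meant the Wiberg bond order in the IAO basis, by charge the IAO charge.

Where does the transition state lie? The transition state is reached at 27% of the stretch of the path in which the bonds change. The atoms to watch are C5 and N1 on one side and O2 and C7 on the other: at 27% of the stretch of the path in which the bonds change, the electronic energy at B3LYP-D3(BJ)/def2-SVP in the gas phase is 20.7 kcal/mol above the complex of the two partners, with C5-N1 at 1.97 Å (bond order 0.36), O2-C7 at 2.38 Å (0.16).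

How high is the barrier? The calculation finds a barrier of 20.7 kcal/mol at B3LYP-D3(BJ)/def2-SVP in the gas phase, in electronic energy, above the complex of the two partners. Beside it stands a barrier of 20.7 kcal/mol at ωB97M-V/def2-TZVP//B3LYP-D3(BJ)/def2-SVP in the gas phase, in electronic energy, above the complex of the two partners.

How far have the forming bonds changed at the transition state? At the transition state the two forming bonds stand, on average, at 22% of their change in bond order; under 40% counts as early and over 60% as late, so it is early; the per cent of the stretch measures something else, the place on the way.

Do the two new bonds form together or one after the other? Along the path O2-C7 lags behind C5-N1. For each bond on its own, C5-N1 is half changed at 40% of the stretch of the path in which the bonds change, and O2-C7 is half changed at 69% of that stretch. Along the path the bonds change in one stage.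

Look again at C5-N1 and O2-C7: at 96% of the stretch of the path in which the bonds change, the electronic energy at B3LYP-D3(BJ)/def2-SVP in the gas phase is 34.8 kcal/mol below the complex of the two partners, with C5-N1 at 1.40 Å (bond order 1.17), O2-C7 at 1.48 Å (0.98). The point at 96% of that stretch is not the path's end: its energy stands 18.6 kcal/mol above the minimum at the product end of the path. The step has a reaction energy of -53.4 kcal/mol at B3LYP-D3(BJ)/def2-SVP in the gas phase, in electronic energy, between the minima at the two ends of the path.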